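On seeing the structures, the forecaster thought of an acetyl group that would move from one nitrogen to its neighbour while a small ring closes. The open reactant is `CC(=O)NN=C=O` and the cyclic product is `CC(=O)N1NC1=O`; with labels on the reacting atoms the step reads `C[C:1](=O)[NH:9][N:5]=[C:3]=O>>C[C:1](=O)[N:5]1[C:3](=O)[NH:9]1`. In the reactant the acetyl carbon C1 is bonded to N9, which carries a hydrogen and is bonded to N5, and N5 is doubly bonded to the carbon C3 of the terminal carbonyl unit. In the product N5, C3 and N9 make up a ring of three atoms, and the acetyl group stands on N5. Three bonds are therefore at stake as drawn. N9-C3 forms, C1-N5 forms, and N9-C1 breaks. The reacting atoms C1, N9, C3 and N5 form a ring of four atoms at the transition state.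

The forecaster reasoned that both parts of this motion should be costly. It reasoned that the acetyl carbon would have to bridge the two nitrogens, and that the acetyl group would give up its conjugation with nitrogen on the way. The forecaster held that closing a three-membered ring from the delocalized open chain should leave the product well above the reactant in energy. From an unfavourable energy balance and a bridged arrangement together, a high barrier was expected. The forecaster argued that a product less stable than the reactant should bring a late transition state. For such a transition state it expected N9-C1 to be stretched well past an amide bond without being severed. The forecaster thought that N9 and C3 would already stand close in the reactant, so it expected N9-C3 to be fairly developed yet still longer than the final ring bond.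

The geometry of the saddle point is the natural place to start. The calculation gives N9-C3 at 1.47 Å and C1-N5 at 1.74 Å and N9-C1 at 1.76 Å at the transition state. For reference, the amide bond of the open chain begins with N9-C1 at 1.39 Å at the reactant end of the path, and the ring bond ends with N9-C3 at 1.39 Å at the product end of the path. Within the bridge that carries the acetyl carbon, C1-N5 at the transition state, 1.74 Å, and N9-C1, 1.76 Å, are about the same.

How far has each bond changed at this point? A convention is needed for that: by bond order is meant the Wiberg bond order in the IAO basis, by charge the IAO charge, at B3LYP-D3(BJ)/def2-SVP. On that scale the calculation finds that N9-C3 has covered 79% of the way to its product bond order at the transition state, and that N9-C1 has covered 60% of the way to its product bond order. For the second new bond, C1-N5 has covered 50% of the way to its product bond order. Between the two new bonds, the bond order of N9-C3 at the transition state, 0.82, is larger than that of C1-N5, 0.51. The bond drawn double in the reactant and single in the ring is also affected, and the calculation gives a bond order of 1.25 for N5-C3 at the transition state. As an average over the set, the three forming and breaking bonds have made 63% of their change in bond order on average. On the sequence of events, the path runs in one stage, and along the path N9-C1 lags behind N9-C3.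

The energies come next, and their convention has to be fixed: barriers are counted from the minimum at the reactant end of the path; unless something else is named they are given in electronic energy, in the gas phase, at ωB97M-V/def2-TZVP//B3LYP-D3(BJ)/def2-SVP. For the balance of the step the calculation gives a reaction energy of 24.2 kcal/mol in electronic energy between the minima at the two ends of the path at ωB97M-V/def2-TZVP//B3LYP-D3(BJ)/def2-SVP in the gas phase. For the height of the saddle point it gives a barrier of 58.6 kcal/mol in electronic energy above the minimum at the reactant end of the path at ωB97M-V/def2-TZVP//B3LYP-D3(BJ)/def2-SVP in the gas phase. The dependence on the functional can be read from single points, where on this one geometry the barrier in electronic energy above the minimum at the reactant end of the path in the gas phase comes to 66.0 kcal/mol at B3LYP-D3(BJ)/def2-SVP, 59.4 kcal/mol at M06-2X/def2-TZVP and 58.6 kcal/mol at ωB97M-V/def2-TZVP.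

What remains is the comparison, item by item, for this one case. On the look of the saddle point, the blind forecast that the transition state would be late holds: the transition state is late. On the ring-closing bond, the blind forecast of 1.80 Å for N9-C3 at the transition state came out 0.33 Å too long. On the amide bond that is given up, the forecast of 1.95 Å for N9-C1 came out 0.19 Å too long. On the energy, the blind forecast of 50.0 kcal/mol for the barrier in electronic energy above the minimum at the reactant end of the path at ωB97M-V/def2-TZVP//B3LYP-D3(BJ)/def2-SVP in the gas phase came out 8.6 kcal/mol too low.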